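Of the two bonds that must break in this step, which has come further at the transition state? The reaction as drawn is `FC(F)(F)Oc1cc2[c:3]([C:2](=[O:5])[O-:4])[n:8][o:7][c:9]2cc1Cl>>[O:5]=[C:2]=[O:4].FC(F)(F)Oc1cc([C:3]#[N:8])[c:9]([O-:7])cc1Cl`. As drawn, from left to right, this step is a Kemp decarboxylation, in which a 1,2-benzisoxazole-3-carboxylate loses carbon dioxide in one step as the N-O bond breaks. In the reactant, the carboxylate carbon C2 is bound to ring carbon C3, and the formal negative charge stands on O4. C3 is bound to N8, N8 to O7, and O7 to C9 of the benzene ring, within a five-membered ring. The benzene ring also carries a chlorine atom and a trifluoromethoxy group on neighbouring carbons, neither of them a reacting atom. On the product side, C2-C3 is gone and carbon dioxide has left. N8-O7 is gone too, and the five-membered ring is open. O4-C2 rises to a double bond, C3-N8 ends as the triple bond of the cyano group, and the formal negative charge stands on O7. No new bond forms between separate atoms.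

Do both bonds go in a single passage, or does an intermediate stand between the two breakings? The path runs in one stage. The reactant has C2-C3 measuring 1.53 Å at the reactant end of the path and N8-O7 measuring 1.41 Å. The saddle point shows C2-C3 at 1.79 Å and N8-O7 at 2.08 Å at the transition state, with a single imaginary frequency of 403i cm-1. What motion carries the structure across? C2-C3 makes up 44% of the stretching of the two breaking bonds in the imaginary mode, while N8-O7 makes up 56% of the stretching of the two breaking bonds in the imaginary mode.

How far has each bond come? Here bond orders are Wiberg bond orders in the IAO basis and charges are IAO charges, at B3LYP-D3(BJ)/ma-def2-SVP (with p functions on hydrogen). C2-C3 has made 44% of its change in bond order at the transition state, while N8-O7 has made 65% of its change in bond order. The bond order of N8-O7 at the transition state, 0.38, is smaller than that of C2-C3, 0.52. Along the path C2-C3 lags behind N8-O7. On average the two breaking bonds stand at 54% of their change in bond order at the transition state, and the transition state is central. What has happened to the bonds that stay? The carboxyl unit shows a bond order of 1.66 for O4-C2 at the transition state and a bond order of 1.66 for O5-C2, and the future cyano group shows a bond order of 2.13 for C3-N8. Where has the negative charge gone by this point? The calculation assigns O7 a charge of -0.20 e on O7 at the reactant end of the path and a charge of -0.49 e on O7 at the transition state.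

How high is the climb, and where does the step end? For the energies, barriers are counted from the reactant at its lowest located minimum; unless something else is named they are given in electronic energy, in a conductor-like polarizable continuum model of acetonitrile, at ωB97X-D/def2-TZVP//B3LYP-D3(BJ)/ma-def2-SVP (with p functions on hydrogen); the geometries were optimised in that medium too. The calculation gives a barrier of 25.3 kcal/mol in electronic energy above the reactant at its lowest located minimum at ωB97X-D/def2-TZVP//B3LYP-D3(BJ)/ma-def2-SVP (with p functions on hydrogen) in a conductor-like polarizable continuum model of acetonitrile. For the whole step it arrives at a reaction energy of -27.5 kcal/mol in electronic energy between the separate, relaxed molecules of the two sides at ωB97X-D/def2-TZVP//B3LYP-D3(BJ)/ma-def2-SVP (with p functions on hydrogen) in a conductor-like polarizable continuum model of acetonitrile.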